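`N#Cc1cccc([C:9](/[CH:3]=[CH:2]\[CH:5]=[CH2:1])=[CH2:4])c1`

On C9 of the open chain in `N#Cc1cccc([C:9](/[CH:3]=[CH:2]\[CH:5]=[CH2:1])=[CH2:4])c1>>N#Cc1cccc([C:9]2=[CH:3][CH:2]=[CH:5][CH2:1][CH2:4]2)c1` sits a benzene ring, and that ring bears a cyano group meta to C9, with one ring carbon lying between the carbon attached to C9 and the carbon that carries the cyano group. As drawn, from left to right, this step is a 6 pi electrocyclic ring closure. The reactant is an open chain of six carbons that runs C4, C9, C3, C2, C5, C1, with three double bonds alternating with two single bonds. The double bonds lie between C9 and C4, between C3 and C2, and between C5 and C1; the single bonds of the chain are C3-C9 and C5-C2. Both chain ends, C1 and C4, are methylene carbons with two hydrogens each and no other group. C2, C3 and C5 each bear one hydrogen and no other group. C9 bears no hydrogen: it is the one chain carbon with a substituent, the aryl ring. Across the double bond between C2 and C3, the carbons C9 and C5 stand cis as drawn. The two chain ends are the carbons that become bonded: C1-C4 forms, and it is the one new sigma bond of the step. No bond breaks. C1-C5 drops to a single bond, C2-C3 drops to a single bond, and C9-C4 drops to a single bond. C5-C2 rises to a double bond, and C3-C9 rises to a double bond. The aryl ring and the cyano group have no bond among these changes. The product `N#Cc1cccc([C:9]2=[CH:3][CH:2]=[CH:5][CH2:1][CH2:4]2)c1` holds a new six-membered cyclohexadiene ring, in which C1 and C4 are neighbouring methylene carbons and C9 is a doubly bonded ring carbon that bears the aryl ring. Both barriers are electronic energies in the gas phase, counted from the reactant at its lowest located minimum, on geometries from B3LYP-D3(BJ)/def2-SVP. Between M06-2X/def2-TZVP and ωB97M-V/def2-TZVP this step's barrier moves by +0.3 kcal/mol: from 26.5 kcal/mol to 26.8 kcal/mol. Of its class 171 steps are computed alike: for them that move has a median of -0.4 kcal/mol, and eight of ten lie between -1.0 kcal/mol and +0.2 kcal/mol: this step lies over the upper end of that span. The class's median move, -0.4 kcal/mol, is small: what counts on a next step of this class computed alike is the allowance: the barrier at M06-2X/def2-TZVP with the median added came within 0.6 kcal/mol of the barrier at ωB97M-V/def2-TZVP in eight of ten or more of these steps. For this step the sum is 26.1 kcal/mol and the barrier at ωB97M-V/def2-TZVP 26.8 kcal/mol: 0.7 kcal/mol apart, outside the allowance.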